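Take the structures as drawn in `O=C/[CH:6]=[CH:5]/[O:2][CH2:4][CH:1]=[CH2:8]>>O=C[C@H:6]([CH2:8][CH:1]=[CH2:4])[CH:5]=[O:2]`. What sits on the reacting atoms? C6 carries a formyl group and one hydrogen, and a double bond joins it to C5. C5 carries one hydrogen and the ether oxygen O2. O2 is also bonded to C4, a methylene; C4 is bonded to C1, which bears one hydrogen; and a double bond joins C1 to the terminal methylene C8. So you have an allyl group on oxygen at one end and a formyl group on the alkene at the other, with C6, C5, O2, C4, C1 and C8 in one unbranched chain.

Now read the product. Which atoms have new partners? C6 bears the original formyl group, one hydrogen, C8, and a second formyl group built from C5 and O2. C8 is a methylene bonded to C1, and a double bond joins C1 to C4, which is now the terminal methylene. The allyl group has moved from O2 to C6, and it arrives through its other end.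

What must happen to the bonds? One bond forms and one breaks: C6-C8 forms and O2-C4 breaks. The other four change order, two each way. What shape does the step pass through? At the saddle point the reacting atoms form a ring of six atoms, a boat, with the original formyl group s-trans to the reacting C6-C5 double bond.

How high is that saddle point?

Energies are electronic, at B3LYP-D3(BJ)/def2-SVP; the barrier is counted from the minimum at the reactant end of the path; each number in a solvent rests on single points at the gas-phase geometries and is set against the gas phase; 0.5 kcal/mol or less counts as about the same.

The calculation gives this step a barrier of 32.0 kcal/mol in the gas phase.

In the conductor-like model acetonitrile lowers the barrier by 1.1 kcal/mol and toluene lowers it by 0.6 kcal/mol.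

In SMD acetonitrile lowers the barrier by 1.1 kcal/mol and toluene lowers it by 0.7 kcal/mol.

Which of the two continuum models is used, the conductor-like one or SMD, moves the barrier by no more than 0.5 kcal/mol for either solvent.

Charges are IAO charges.

The labelled atoms as drawn are the chain atoms C6, C5, O2, C4, C1 and C8, and at them C6-C8 forms, O2-C4 breaks, C5-O2 rises to a double bond, C4-C1 rises to a double bond, C6-C5 drops to a single bond and C1-C8 drops to a single bond.

Signs aside, the labelled atoms bear 0.15 e more charge at the transition state than at the reactant end of the path.

In every 100 steps computed alike whose labelled atoms bear over 0.10 e more charge, signs aside, at the transition state, acetonitrile in the conductor-like model lowers the barrier in 73, raises it in 7 and leaves it about the same in 20: this step belongs to the 73 with the lower barrier; in SMD acetonitrile lowers this step's barrier.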